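Question: in the step `N[C:2](=O)[N@H+:8]([O-:5])[CH2:9]O>>N[C:2](=O)[NH:8][O:5][CH2:9]O`, which bonds change, what does the saddle point look like, and how high is the barrier?

The answer begins with the drawn structures. In the reactant `N[C:2](=O)[N@H+:8]([O-:5])[CH2:9]O`, N8 carries a formal positive charge and four neighbours: a hydrogen, the carbonyl carbon C2, the oxygen O5 with its formal negative charge, and the methylene carbon C9. C9 in turn bears a hydroxyl group. C2 is the carbonyl carbon of a urea unit, with an amino group on its other side. In the product `N[C:2](=O)[NH:8][O:5][CH2:9]O` the formal charges are gone, and C9 sits on O5. Two bonds are therefore at stake. C9-O5 forms. C9-N8 breaks. Both involve C9, and N8 and O5 are bonded to each other in both structures, so the reacting atoms make up a ring of three.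

What would one expect from this alone? A forecaster who saw only the structures reasoned that the hydroxyl group on C9 should feed electron density into a carbon that would be taking on cationic character. It reasoned that this should make the stretching of C9-N8 cheap, so that the cleavage would be the more advanced of the two changes. The forecaster pictured C9 as bridging N8 and O5, partly detached from one and partly attached to the other, and it guessed a length for each of the two contacts on that picture. For the barrier, the forecaster argued that the charge-separated reactant should lie high above the neutral product. It thought that this should keep the cost down, but that a three-membered arrangement with poor overlap would still have its price.

Now the saddle point. The calculation gives C9-O5 at 2.07 Å and C9-N8 at 2.07 Å at the transition state. For the forming bond, the forecast of 1.95 Å for C9-O5 came out 0.12 Å too short, which counts as a hit. For the breaking bond, the forecast of 2.10 Å for C9-N8 came out 0.03 Å too long, which counts as a hit.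

How far has each bond come? A word on the measures: the charges are IAO charges and the bond orders are of Wiberg's kind, in the IAO basis, at B3LYP-D3(BJ)/def2-SVP on the data set's geometries. The calculation gives C9-O5 with a bond order of 0.28 at the transition state and C9-N8 with a bond order of 0.27. On how far each has come: C9-O5 has made 26% of its change in bond order, and C9-N8 has made 70% of its change in bond order. On the comparison of the two: the blind forecast that C9-N8 would be further along than C9-O5 at the transition state holds: at the transition state, C9-O5 is less advanced than C9-N8. As for the overall position, on average the two forming and breaking bonds stand at 48% of their change in bond order at the transition state, and the transition state is central. Does C9 carry positive charge there? The calculation finds C9 with a charge of 0.18 e at the transition state, beside O5 with a charge of -0.64 e and N8 with a charge of -0.17 e. The bond from N8 to the urea carbon is drawn single on both sides, and the calculation gives N8-C2 with a bond order of 1.05.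

Only now the energies, and the convention comes with them: barriers are counted from the reactant as the data set optimised it on its own; unless something else is named they are given in electronic energy, in the gas phase, at B3LYP-D3/TZVP. The energies are the RGD1 data set's own, at B3LYP-D3/TZVP; the set assigned the saddle point to this reaction with a trained classifier and reports no path followed from it at a DFT level; bond orders and charges are ours, at B3LYP-D3(BJ)/def2-SVP on the data set's geometries. The calculation gives a barrier of 48.3 kcal/mol in electronic energy at B3LYP-D3/TZVP in the gas phase (above the reactant as the data set optimised it on its own). Held against that number, the blind forecast of 30.0 kcal/mol for the barrier in electronic energy at B3LYP-D3/TZVP in the gas phase (above the reactant as the data set optimised it on its own) came out 18.3 kcal/mol too low. How do the two sides compare? The calculation gives a reaction energy of -17.2 kcal/mol in electronic energy at B3LYP-D3/TZVP in the gas phase (between the molecules of the two sides, each as the data set optimised it on its own). For the way back, it gives a reverse barrier of 65.5 kcal/mol in electronic energy at B3LYP-D3/TZVP in the gas phase (above the product as the data set optimised it on its own).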